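What is the gap between the two calculated barriers of this step, and what do I allow for on a next step of its class?

Start with the groups in the drawing, `[H]/N=[C:7](\C[CH:2]=[O:6])[C:1](=O)O>>[H]/N=[C:7]1\C[CH:2]1[O:6][C:1](=O)O`: C7 is an imine carbon with a hydrogen on its nitrogen, and it carries the carboxylic acid carbon C1 and a methylene, which is bonded to the aldehyde carbon C2, whose oxygen is O6.

What changes in this step is this: a carbon-carbon bond forms, a carbon-oxygen bond forms, a carbon-carbon bond breaks and a carbon-oxygen double bond becomes a single bond; the class of this step holds steps that start from one molecule, taken from two public data sets and computed anew, that share one pattern of such changes with it. Membership goes by the changing bonds and by which of them share an atom, not by what else the molecule bears; the largest member has 10 non-hydrogen atoms.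

The reactant is one open chain of four carbons: C1, C7, the methylene and C2, with the acid at one end and the aldehyde at the other. C7-C2 forms between the imine carbon and the aldehyde carbon, and C1-O6 forms between the acid carbon and the aldehyde oxygen. C1-C7 breaks, and C2-O6 drops to a single bond. At the saddle point C1, C7, C2 and O6 make up a ring of four atoms. The product holds a new three-membered carbon ring of C7, C2 and the methylene, with the imine nitrogen double-bonded to C7. C2 now bears a hydrogen and O6, and O6 links C2 to C1, which makes C1 the centre of a carbonate group.

On geometries from B3LYP-D3(BJ)/def2-SVP throughout: electronic energies in the gas phase, with barriers from the minimum at the reactant end of the path. 97.5 kcal/mol at M06-2X/def2-TZVP, 99.4 kcal/mol at ωB97M-V/def2-TZVP: this step's barrier moves by +1.9 kcal/mol between the two. Its class, 119 steps computed alike, has a median of +0.6 kcal/mol for that change, with eight of ten from -1.3 kcal/mol to +2.0 kcal/mol: this step lies inside that span. A median move of +0.6 kcal/mol is less than the scatter around it: the allowance counts for more than the median; for a next step computed alike expect the barrier at ωB97M-V/def2-TZVP within 1.9 kcal/mol of its barrier at M06-2X/def2-TZVP plus the class's median: of the steps counted, eight of ten or more bear that out. Left as it stands, this step's 97.5 kcal/mol at M06-2X/def2-TZVP lies 1.9 kcal/mol from its barrier at ωB97M-V/def2-TZVP; the sum with the median, 98.1 kcal/mol, is 1.3 kcal/mol off, within the allowance. This step is itself among the 119 steps counted.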